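Which bonds change in the step `C[CH:3]([CH3:1])[N+:7](C)(C)[CH-:9]C#N>>C[CH:3]=[CH2:1].C[N:7](C)[CH2:9]C#N`, and which molecules stand on its two sides?

The reactant `C[CH:3]([CH3:1])[N+:7](C)(C)[CH-:9]C#N` is drawn with a formal positive charge on N7 and a formal negative charge on the neighbouring C9, which bears a cyano group. The step drawn here, read from left to right, is an alpha',beta elimination of a free ammonium ylide over five centres, the ylide carbon taking the beta hydrogen, giving an alkene and a tertiary amine.

On the left stands one molecule, in which an isopropyl group sits on N7: C3 is the central carbon of that group, and C1, one of its two methyl carbons, carries H1. On the right stand two neutral molecules. The alkene `[CH2:1]=[CH:3]C` is propene, with C1 and C3 as its two double-bonded carbons. The tertiary amine `C[N:7](C)[CH2:9]C#N` holds N7 and C9. H1-C9 is the new bond, and C9 is now a methylene carbon beside the cyano group. H1-C1 breaks. C3-N7 breaks as well, which separates the alkene from the amine. C1-C3 rises to a double bond. Neither formal charge remains on the product side.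

Energies, geometries and harmonic frequencies alike come from B3LYP-D3(BJ)/def2-SVP, gas phase; both reaction energies are differences between the separate, relaxed molecules of the two sides, product side less reactant side; in this class one molecule becomes two; free energies are for ideal gases at 298.15 K, each species at 1 atm; the entropy term of a correction is minus that temperature times the change of entropy, so a loss of entropy gives it a plus sign. This step's reaction energy: -18.3 kcal/mol in electronic energy, -35.0 kcal/mol in free energy; the correction is -16.7 kcal/mol. -13.9 kcal/mol is the entropy term by itself: splitting one molecule into two trades vibration for translation and rotation; the rest of the correction, -2.8 kcal/mol, is zero-point energy and thermal enthalpy. Over 8,900 computed steps of every class in which one molecule becomes two (up to 27 non-hydrogen atoms), the middle one of the corrections is -15.2 kcal/mol; four in five stay between -17.1 kcal/mol and -13.4 kcal/mol; for a step whose class is not counted, that gives the rule by the count of molecules: electronic reaction energy less 15.2 kcal/mol, margin 1.9 kcal/mol. The margin is too narrow for some kinds of splitting, though, which take off about 18 kcal/mol. Among 35 counted steps of this class the median correction is -14.8 kcal/mol; -15.4 kcal/mol to -14.6 kcal/mol holds four in five; this step lies under that range. For a further step of the class: take 14.8 kcal/mol off its electronic reaction energy to obtain the one in free energy; margin 0.6 kcal/mol, and at least four in five of the counted corrections lie that near the median; both margins are on the correction between the two kinds of energy, neither on the level's own error. Here the rule by the count of molecules yields -33.5 kcal/mol and the calculation -35.0 kcal/mol: a gap of 1.5 kcal/mol, inside that rule's margin of 1.9 kcal/mol. With the class's median instead, -18.3 kcal/mol less 14.8 kcal/mol makes -33.1 kcal/mol, 1.9 kcal/mol away from the computed -35.0 kcal/mol, outside the class's margin of 0.6 kcal/mol; the nearer estimate is the one by the count of molecules.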